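The reacting atoms and their neighbours can be read directly from the drawn reaction, `COC(=O)[C:7]#[N+:5][S-:8].COC[C:4]1=[CH:2]CCC1>>COC[C@@:4]12CCC[C@@H:2]1[S:8][N:5]=[C:7]2C(=O)OC`. One reactant is a chain of three reacting atoms. C7 carries the ester group and is drawn triple-bonded to N5, which bears the positive formal charge; S8, at the end of the chain, bears the negative formal charge and has no other substituent. The other reactant is a five-membered carbocycle that holds the double bond C4-C2. C4 carries the methoxymethyl group and a ring methylene, while C2 carries one hydrogen and a ring methylene, so the two ends of this double bond differ.

Two bonds form: C7-C4 at one end of the chain and S8-C2 at the other. The atoms C4, C2, S8, N5 and C7 then make up a new five-membered ring, fused to the carbocycle at C4-C2. C4-C2 drops to a single bond. C7-N5 is drawn triple on the left and double on the right. C4 ends up with four carbon neighbours.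

The step drawn here, read from left to right, is a 1,3-dipolar cycloaddition of a nitrile sulfide to an alkene.

The saddle point and the minima on both sides were optimised at B3LYP-D3(BJ)/def2-SVP, in the gas phase. How high is the saddle point at that level, and what do other levels give on the same structures? The discussion stays with this one saddle point.

For what comes next, energies are given in electronic energy at B3LYP-D3(BJ)/def2-SVP in the gas phase, unless something else is named, and a barrier is counted from the separated molecules. The calculation finds a barrier of 0.5 kcal/mol in electronic energy above the separated molecules at B3LYP-D3(BJ)/def2-SVP in the gas phase. The complex of the two partners offers a second starting point, and from it the step has a barrier of 11.3 kcal/mol in electronic energy above the complex of the two partners at B3LYP-D3(BJ)/def2-SVP in the gas phase. Counted from the complex of the two partners the barrier in electronic energy at B3LYP-D3(BJ)/def2-SVP in the gas phase is 10.8 kcal/mol higher than counted from the separated molecules. One caution: in a basis of this size each partner borrows the other's basis functions once the two are close, which lowers the complex and the transition state by a few kcal/mol against the separated molecules (basis-set superposition). For the step as a whole, from the two reactants to the fused bicycle, the computed result is a reaction energy in electronic energy between the separate, relaxed molecules of the two sides at B3LYP-D3(BJ)/def2-SVP in the gas phase that comes to -53.6 kcal/mol.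

Two further levels enter as single points on those structures. What does M06-2X/6-31G(d) give? This single point yields a barrier of 3.6 kcal/mol in electronic energy above the separated molecules at M06-2X/6-31G(d)//B3LYP-D3(BJ)/def2-SVP in the gas phase. Set against B3LYP-D3(BJ)/def2-SVP, M06-2X/6-31G(d)//B3LYP-D3(BJ)/def2-SVP raises the barrier, counted from the separated molecules, by 3.1 kcal/mol, both in electronic energy in the gas phase. For the step as a whole it yields a reaction energy in electronic energy between the separate, relaxed molecules of the two sides at M06-2X/6-31G(d)//B3LYP-D3(BJ)/def2-SVP in the gas phase that comes to -61.0 kcal/mol.

And ωB97M-V/def2-TZVP? For the step as a whole, this single point yields a reaction energy in electronic energy between the separate, relaxed molecules of the two sides at ωB97M-V/def2-TZVP//B3LYP-D3(BJ)/def2-SVP in the gas phase that comes to -61.6 kcal/mol. For the saddle point it yields a barrier of 5.8 kcal/mol in electronic energy above the separated molecules at ωB97M-V/def2-TZVP//B3LYP-D3(BJ)/def2-SVP in the gas phase. Set against B3LYP-D3(BJ)/def2-SVP, ωB97M-V/def2-TZVP//B3LYP-D3(BJ)/def2-SVP raises the barrier, counted from the separated molecules, by 5.3 kcal/mol, both in electronic energy in the gas phase.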